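The forecaster could see the two drawn reactants, the drawn product, the list of bonds that change, and the method that was going to be applied; it could see no energy, no distance and no bond order. The reaction is `Cl[C:3]#[N+:7][O-:1].CS[CH:2]=[CH2:9]>>CS[C@H:2]1[C:3](Cl)=[N:7][O:1][CH2:9]1`. In naming the reactants, partner A is `[O-:1][N+:7]#[C:3]Cl`, which bears O1, C3 and N7, and partner B is `[CH2:9]=[CH:2]SC`, which bears C2 and C9. Read off the drawings, partner A is a linear chain of oxygen, nitrogen and carbon with a chlorine atom on C3, a formal negative charge on O1 and a formal positive charge on N7. Partner B is an alkene whose carbon C2 bears a methylthio group, while C9 is a terminal methylene end. In the product `CS[C@@H:2]1[CH2:9][O:1][N:7]=[C:3]1Cl` the atoms O1, N7, C3, C2 and C9 make up a ring of five. Two bonds form, C3-C2 and O1-C9. The triple bond C3-N7 drops to a double bond, and the double bond C2-C9 drops to a single bond.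

From these structures the forecaster reasoned toward a barrier. It reasoned that the chlorine atom on C3 should bring down the empty orbital of partner A and should make the carbon end of that chain the electrophilic one. The sulfur substituent was thought to make the alkene rich in electrons. The forecaster concluded that an activated partner A meeting such an alkene should keep the barrier down, when counted from the complex of the two partners.

On the geometry, the forecaster argued that the contact of C3 with the alkene would be the leading event. It reasoned that the lone pairs of sulfur could stabilise positive charge building up on C2, so that O1-C9 would still be long at the saddle point, but it mistook the site of that charge: an electrophile bonding first to C2 would leave the positive charge on C9, which bears no sulfur. The forecaster expected a carbon-carbon distance clearly under the carbon-oxygen distance. It judged that both forming bonds would still be remote from their final lengths and that the alkene carbons would be little pyramidalised, so that the transition state should lie early.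

The optimised saddle point, in which the reacting atoms form a ring of five atoms, has a single imaginary frequency of 397i cm-1. For the carbon-carbon contact the calculation finds a C3-C2 distance of 2.25 Å at the transition state, to be set beside a C3-C2 distance of 1.51 Å at the product end of the path. The blind forecast of 2.20 Å for C3-C2 at the transition state came out 0.05 Å too short, which counts as a hit. The carbon-oxygen contact comes out with an O1-C9 distance of 2.35 Å, and the closed ring shows an O1-C9 distance of 1.44 Å at the product end of the path. On this second distance, the blind forecast of 2.60 Å for O1-C9 at the transition state came out 0.25 Å too long.

How far the bonds have changed is a matter of bond orders, and here by bond order is meant the Wiberg bond order in the IAO basis, by charge the IAO charge, at B3LYP-D3(BJ)/def2-SVP. For the new carbon-carbon bond, C3-C2 has made 27% of its change in bond order at the transition state; for the new carbon-oxygen bond, O1-C9 has made 23% of its change in bond order. The two multiple bonds that give way show a bond order of 2.05 for C3-N7 and a bond order of 1.64 for C2-C9. As to the position of the saddle point along the path: the blind forecast that the transition state would be early holds: the transition state is early.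

The energies remain. By convention, energies are given in electronic energy with zero-point energy at ωB97M-V/def2-TZVP//B3LYP-D3(BJ)/def2-SVP in the gas phase, unless something else is named, and a barrier is counted from the complex of the two partners. The ring closure comes with a -50.3 kcal/mol reaction energy in electronic energy with zero-point energy between the minima at the two ends of the path at ωB97M-V/def2-TZVP//B3LYP-D3(BJ)/def2-SVP in the gas phase. The climb to the saddle point is a barrier in electronic energy with zero-point energy above the complex of the two partners at ωB97M-V/def2-TZVP//B3LYP-D3(BJ)/def2-SVP in the gas phase that comes to 16.6 kcal/mol. Against that figure, the blind forecast of 12.0 kcal/mol for the barrier in electronic energy with zero-point energy above the complex of the two partners at ωB97M-V/def2-TZVP//B3LYP-D3(BJ)/def2-SVP in the gas phase came out 4.6 kcal/mol too low.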